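Faced with `O(C(C)=O)c1cc(-c2c(c3c(c([c:8]([cH:3][c:7]3oc2)OC(=O)C)OC(C)=O)OC(C)=O)=O)cc(c1OC(=O)C)OC(=O)C.[CH3:5]>>O(C(=O)C)c1c(OC(C)=O)c(OC(=O)C)cc(c1)-c1c(c2C(=C([C:8](OC(=O)C)[C@H:3]([CH3:5])[c:7]2oc1)OC(=O)C)OC(C)=O)=O`, the forecaster thought C3 the open site for the methyl radical. As drawn, the step is an addition of a small carbon radical to a carbon of a six-membered aromatic ring.

In the substrate C3 carries a hydrogen, C7 the ring oxygen and C8 an acetoxy group. C3-C5 is the one bond drawn as forming, and none is drawn as breaking. C3-C8 and C7-C3 each drop to a single bond in the product, where C3 carries both the methyl group and its hydrogen.

The forecaster reasoned that the ring would lose its aromatic character. It reasoned that the new bond and the spread of the spin would repay that loss only in part. The forecaster pictured the spin spreading over C8, the other ring carbons and, mistakenly, the carbon next to the carbonyl, which is meta to C3, whereas the spin goes to the ortho and para carbons. From that picture it argued that the carbonyl and the acetoxy groups should stabilise that spin, though the carbonyl, on that meta carbon, probably does little to help. The forecaster judged the methyl radical close to neutral in polarity, so it reasoned that these groups should lower the barrier only modestly from plain benzene. It reasoned that bringing two molecules together would add an entropy charge on top of the electronic barrier, and it thought the soft acetoxy groups would offset part of that charge. The forecaster thought the step moderately exothermic, so the transition state should come early with a long forming bond. It expected the activated ring to tighten that bond very slightly.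

Now the calculation. The zero is the separate molecules, in gas-phase free energy (low modes treated after Grimme, at 298 K and 1 atm). A neural network potential named OrbMol v2 provided the energies and structures.

The ring around C3 shows C3-C8 at 1.37 Å in the path's first minimum, beside a C7-C3 distance of 1.39 Å at the reactant end of the path. The attacking methyl carbon gives C3-C5 measuring 2.19 Å in the transition state. The guess of 2.29 Å for C3-C5 proved 0.10 Å too long. The ring bonds there show C3-C8 at 1.40 Å at the saddle point and C7-C3 measuring 1.41 Å in the transition structure. Then come C3-C5 measuring 1.54 Å at the path's product end, C3-C8 measuring 1.49 Å at the product end and C7-C3 measuring 1.50 Å at the end of the path.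

On the energies, the step as a whole has a reaction energy of -8.4 kcal/mol, between the separated, relaxed molecules of the two sides. The climb to the transition state comes out as a barrier of 17.5 kcal/mol. The blind guess of 15.0 kcal/mol for the barrier turned out 2.5 kcal/mol too low. The barrier comes from a single initial conformer. The potential mimics ωB97M-V/def2-TZVPD. The energy of the separated reactants was raised by four tenths of a kcal/mol, a correction fitted to DFT on related steps.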